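Which groups sit on the atoms that react? The reaction as drawn is `C/[N+:7]([CH2-:8])=[CH:9]/[C:10](C)=[O:4].C[C:5]#[C:1]Br>>C[N:7]1[CH2:8][C:1](Br)=[C:5](C)[C@H:9]1[C:10](C)=[O:4]`.

The step drawn here, read from left to right, is a 1,3-dipolar cycloaddition of an azomethine ylide to an alkyne.

What does the charged molecule carry? N7 holds a positive formal charge and a methyl group. It is joined to C8, a methylene end with a negative formal charge, and by a double bond to C9. C9 bears one hydrogen and an acetyl group, with C10 as the carbonyl carbon and O4 as its oxygen.

What does the alkyne carry? A triple bond joins C5 and C1. C5 bears a methyl group and C1 a bromine atom.

Which bonds are new? Two bonds form: C9-C5 and C8-C1.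

What does the product hold? It has a five-membered ring of N7, C8, C1, C5 and C9, and both formal charges are gone. C5-C1 is now a double bond within the ring, and N7-C9 is now a single bond. C1 bears bromine and is bonded to C8, while C5 bears methyl and is bonded to C9.

Both barriers count from the separated molecules, at B3LYP-D3(BJ)/def2-SVP in the gas phase, with geometries and harmonic frequencies of that level; in this class two molecules meet at the saddle point.

Vibrations keep half a quantum each even at absolute zero: the zero-point energy; its change on the way to the saddle point goes into the barrier.

For this step the calculation gives 3.0 kcal/mol in electronic energy and 4.0 kcal/mol with zero-point energy: its correction is +1.0 kcal/mol.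

56 steps counted for the class: a median correction of +1.2 kcal/mol, four in five between +0.9 kcal/mol and +1.5 kcal/mol; this step's correction lies inside that range.

To estimate a further step of this class, add 1.2 kcal/mol to its electronic barrier and expect to be within 0.3 kcal/mol, as for at least four in five counted steps.

The rule's answer for this step is 4.2 kcal/mol, the calculated barrier 4.0 kcal/mol; they part by 0.2 kcal/mol: inside the margin.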